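Look at the drawing and ask what is attached to each reacting atom. Here is the methoxy member: `C[C:4]#[N+:3][CH2-:1].CO[C:5]#[C:8]C>>CO[C:5]1=[C:8](C)[CH2:1][N:3]=[C:4]1C`. One partner stays the same in all five members, `[CH2-:1][N+:3]#[C:4]C`. Its C1 is a methylene end with a formal negative charge, N3 carries the formal positive charge, and C4 bears a methyl group. The other partner is an alkyne. Its C8 bears a methyl group in every member, and its C5 bears the group that varies. Which bonds must form? Two: C4-C5 and C1-C8. The product `COC1=C(C)CN=C1C` has a five-membered ring, with a double bond where the alkyne had its triple bond, and N3-C4 has also dropped from a triple to a double bond.

Now, what differs? The varying group is attached directly to C5, one of the atoms that takes a new bond. In `C[C:8]#[C:5]OC` the attachment is through oxygen, and this is the one member with an oxygen on C5. In the other four you find a carbon there: the ring carbon of the phenyl group in `CC#Cc1ccccc1`, the carbon with three fluorines in `CC#CC(F)(F)F`, and a methylene carbon in both `CC#CCOC` and `CC#CCC`. The methoxymethyl group has an oxygen on that methylene carbon, and the ethyl group has a methyl group there.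

What order of barriers would you guess from these drawings? The forecaster reasoned that a group on C5 drawing electron density out of the triple bond should ease the addition. The forecaster expected the trifluoromethyl group to give the lowest barrier by lowering the alkyne's empty orbital. The phenyl group should come second through conjugation with the triple bond. The methoxy group would land in the middle because its polarising of the alkyne should partly cancel a higher empty orbital. The methoxymethyl member should sit just below the ethyl member through the pull of its oxygen, and the ethyl member should stand highest as the weakest activator.

Where does the calculation put them? Unless something else is named, an energy here is an electronic energy at ωB97M-V/def2-TZVP on geometries from B3LYP-D3(BJ)/def2-SVP in the gas phase and a barrier is counted from the separated molecules. The blind forecast that the barriers would rise in the order the trifluoromethyl member, the phenyl member, the methoxy member, the methoxymethyl member and the ethyl member does not hold: in rising order of the barrier in electronic energy above the separated molecules at ωB97M-V/def2-TZVP//B3LYP-D3(BJ)/def2-SVP in the gas phase: the trifluoromethyl member, 3.3 kcal/mol; the methoxymethyl member, 8.0 kcal/mol; the methoxy member, 9.4 kcal/mol, and the phenyl member, 9.5 kcal/mol, about the same; the ethyl member, 11.5 kcal/mol. Across the five members that makes a range of 8.2 kcal/mol between the lowest and the highest value of the barrier in electronic energy above the separated molecules at ωB97M-V/def2-TZVP//B3LYP-D3(BJ)/def2-SVP in the gas phase in the series.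

Now take the reaction energies. In rising order of the reaction energy in electronic energy between the separate, relaxed molecules of the two sides at ωB97M-V/def2-TZVP//B3LYP-D3(BJ)/def2-SVP in the gas phase: the methoxy member, -103.3 kcal/mol; the trifluoromethyl member, -100.6 kcal/mol; the methoxymethyl member, -97.0 kcal/mol; the phenyl member, -94.8 kcal/mol, and the ethyl member, -94.7 kcal/mol, about the same. Does the reaction energy go along with the barrier here? Among the five members, in six of the eight pairs that differ in both, the lower barrier in electronic energy above the separated molecules at ωB97M-V/def2-TZVP//B3LYP-D3(BJ)/def2-SVP in the gas phase goes with the lower reaction energy between the separate, relaxed molecules of the two sides, in the other two with the higher; in one further pair the barrier differs though the reaction energy does not.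

Now look at the two new bonds at the transition state. Begin with the methoxy member, where C1-C8 at the transition state of the methoxy member, 2.81 Å, is longer than C4-C5, 2.30 Å. For the phenyl member, C4-C5 at the transition state of the phenyl member, 2.47 Å, and C1-C8, 2.47 Å, are about the same. Set beside these the trifluoromethyl member: C1-C8 at the transition state of the trifluoromethyl member, 2.64 Å, is longer than C4-C5, 2.43 Å. Two more pairs complete the set: C1-C8 at the transition state of the methoxymethyl member, 2.54 Å, is longer than C4-C5, 2.43 Å, and C1-C8 at the transition state of the ethyl member, 2.51 Å, is longer than C4-C5, 2.44 Å. Does the C4-C5 distance go along with the barrier? Among the five members, in three of the five pairs that differ in both, the lower barrier in electronic energy above the separated molecules at ωB97M-V/def2-TZVP//B3LYP-D3(BJ)/def2-SVP in the gas phase goes with the shorter C4-C5 distance at the transition state, in the other two with the longer: the two do not go one way together; in four further pairs the barrier differs though that distance does not. Now the C1-C8 distance. Among the five members, in five of the eight pairs that differ in both, the lower barrier in electronic energy above the separated molecules at ωB97M-V/def2-TZVP//B3LYP-D3(BJ)/def2-SVP in the gas phase goes with the longer C1-C8 distance at the transition state, in the other three with the shorter: the two do not go one way together; in one further pair the barrier differs though that distance does not.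

Turn now from distances to bonding: by bond order is meant the Wiberg bond order in the IAO basis, at B3LYP-D3(BJ)/def2-SVP. On that measure, the transition state is early in all five members. What do you see in the methoxy member? C4-C5 has covered 20% of the way to its product bond order at the transition state of the methoxy member, and C1-C8 has covered 14% of the way to its product bond order. For the phenyl member, C4-C5 has covered 15% of the way to its product bond order at the transition state of the phenyl member, and C1-C8 has covered 21% of the way to its product bond order. How evenly do the two bonds change across the series? In rising order of the synchronicity at the transition state: the phenyl member, 0.84, and the methoxy member, 0.85, about the same; the ethyl member, 0.98, and the methoxymethyl member, 0.98, and the trifluoromethyl member, 0.99, about the same. Take the trifluoromethyl member once more: at the transition state of the trifluoromethyl member, C1-C8 and C4-C5 are about equally far along.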